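Take the azide `N#CC[N:5]=[N+:4]=[N-:1]`. N5, the nitrogen attached to the chain, carries a methylene group with a cyano group on it. N4 in the middle bears the formal plus charge, and the terminal N1 bears the formal minus charge and has no substituent. In the alkene `CCC[C:6]1=[CH:9]CCC1`, the double bond lies in a ring of five carbons. C6 carries a propyl chain and C9 carries one hydrogen. The whole step as drawn is `N#CC[N:5]=[N+:4]=[N-:1].CCC[C:6]1=[CH:9]CCC1>>CCC[C@:6]12CCC[C@H:9]1[N:5](CC#N)[N:4]=[N:1]2`.

As drawn, from left to right, this step is a 1,3-dipolar cycloaddition of an azide to an alkene.

Reading the product from the drawing, N5 ends up on C9, the carbon with the hydrogen, and N1 ends up on C6, the carbon with the propyl chain. Two bonds form, N5-C9 and N1-C6. C9-C6 drops to a single bond, and N5-N4 drops to a single bond. The new ring has three nitrogens and two carbons, and it shares C9-C6 with the old carbon ring. At the saddle point the reacting atoms form a ring of five atoms. The calculation located that saddle point, and the minima on both sides, at B3LYP-D3(BJ)/def2-SVP; every other level here is a single point on those structures.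

A chemist planning this reaction wants one number from all that, the height of the barrier. How much does that number depend on the level it is quoted at? Which way does each level shift it, and by how much?

Energies are given in electronic energy at B3LYP-D3(BJ)/def2-SVP in the gas phase and a barrier is counted from the separated molecules, unless something else is named.

First, the same functional on another basis set: set against B3LYP-D3(BJ)/def2-SVP, B3LYP-D3(BJ)/def2-TZVP//B3LYP-D3(BJ)/def2-SVP raises the barrier, counted from the separated molecules, by 4.1 kcal/mol; both barriers are in electronic energy in the gas phase. Next, another functional on that second basis set: set against B3LYP-D3(BJ)/def2-SVP, M06-2X/def2-TZVP//B3LYP-D3(BJ)/def2-SVP raises the barrier, counted from the separated molecules, by 9.5 kcal/mol; both barriers are in electronic energy in the gas phase. Finally, another functional on the starting basis set: set against B3LYP-D3(BJ)/def2-SVP, PBE0-D3(BJ)/def2-SVP//B3LYP-D3(BJ)/def2-SVP moves the barrier, counted from the separated molecules, by 0.5 kcal/mol: the two values count as about the same; both barriers are in electronic energy in the gas phase.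

Now the barriers themselves: one set of structures, the saddle point and the minima on both sides as optimised at B3LYP-D3(BJ)/def2-SVP, gives a barrier in electronic energy above the separated molecules in the gas phase of 10.3 kcal/mol at B3LYP-D3(BJ)/def2-SVP, 14.4 kcal/mol at B3LYP-D3(BJ)/def2-TZVP, 19.8 kcal/mol at M06-2X/def2-TZVP and 10.8 kcal/mol at PBE0-D3(BJ)/def2-SVP.

The product end of the path raises the same questions. How much energy separates the two sides of the drawn equation? The level of the optimisation gives a reaction energy that comes to -36.0 kcal/mol in electronic energy between the separate, relaxed molecules of the two sides at B3LYP-D3(BJ)/def2-SVP in the gas phase. The second basis set brings a reaction energy that comes to -28.7 kcal/mol in electronic energy between the separate, relaxed molecules of the two sides at B3LYP-D3(BJ)/def2-TZVP//B3LYP-D3(BJ)/def2-SVP in the gas phase. The next single point brings a reaction energy that comes to -34.8 kcal/mol in electronic energy between the separate, relaxed molecules of the two sides at M06-2X/def2-TZVP//B3LYP-D3(BJ)/def2-SVP in the gas phase. The remaining one brings a reaction energy that comes to -43.3 kcal/mol in electronic energy between the separate, relaxed molecules of the two sides at PBE0-D3(BJ)/def2-SVP//B3LYP-D3(BJ)/def2-SVP in the gas phase.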